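`O=C1C[CH2:5][CH2:7][NH:1]1`

Which bonds between the named atoms C5, C7, H7 and N1 have to be made and broken in `O=C1C[CH2:5][CH2:7][NH:1]1>>O=C(C[CH3:5])[NH+:1]=[CH-:7]`? In this step a carbon-hydrogen bond forms, a carbon-carbon bond breaks, a carbon-hydrogen bond breaks and a carbon-nitrogen single bond becomes a double bond; the steps of its class, steps that start from one molecule, taken from two public data sets and computed anew, all share this pattern of bonds between the same elements. For the class it counts which bonds change and which of them share an atom, nothing else in the molecule; no member has more than 10 non-hydrogen atoms.

What is the reactant? It is a five-membered cyclic amide, its ring made of the carbonyl carbon, an unlabelled methylene carbon, C5, C7 and N1. N1 carries one hydrogen and stands between the carbonyl carbon and C7. C5 and C7 are neighbouring methylene carbons, and H7 is one of the two hydrogens on C7.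

Which bonds does the hydrogen and which does the ring exchange? C5-C7 breaks, so the ring opens between these two carbons. C7-H7 breaks as well, and C5-H7 forms, which passes H7 from C7 to C5.

What do the reacting atoms form at the saddle point? C5, C7 and H7 form a three-membered ring there, and N1 lies outside it.

What is new in the product? It is an open chain, with C5 as a methyl end bearing three hydrogens. C7-N1 rises to a double bond. C7 now bears one hydrogen and a formal negative charge, and N1 bears its hydrogen, the acyl group and a formal positive charge.

In this class one molecule passes through the saddle point; its barriers here are measured from the minimum at the reactant end of the path, at B3LYP-D3(BJ)/def2-SVP, gas phase, on that level's own geometries and harmonic frequencies. Vibrations keep half a quantum each even at absolute zero: the zero-point energy; its change on the way to the saddle point goes into the barrier. This step has an electronic barrier of 88.3 kcal/mol; with zero-point energy it stands at 83.9 kcal/mol: a correction of -4.4 kcal/mol. 89 steps of the class are counted: their median correction is -5.0 kcal/mol, and four of five run from -5.6 kcal/mol to -4.2 kcal/mol; this step's correction lies inside that range. For a further step of the class: its electronic barrier less 5.0 kcal/mol, margin 0.8 kcal/mol: enough in at least four of five counted steps. For this step the median correction gives 83.3 kcal/mol, the computed barrier 83.9 kcal/mol: a gap of 0.6 kcal/mol, inside the margin.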